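`CS/[CH:5]=[CH:8]/[CH:4]=[CH2:6].FC[CH:9]=[O:1]`

Six atoms, C5, C8, C4, C6, O1 and C9, form the ring in which the bonds change in `CS/[CH:5]=[CH:8]/[CH:4]=[CH2:6].FC[CH:9]=[O:1]>>CS[C@@H:5]1[CH:8]=[CH:4][CH2:6][O:1][C@H:9]1CF`. The diene `[CH2:6]=[CH:4]/[CH:8]=[CH:5]/SC` supplies C5, C8, C4 and C6, and the aldehyde `[O:1]=[CH:9]CF` supplies C9 and O1. C5 bears the sulfur substituent, C9 bears the fluoromethyl group, and C6 is the methylene end of the diene. Two new bonds close the ring: C5-C9 forms and C6-O1 forms. In the same step, C5-C8 and C4-C6 each drop to a single bond, C9-O1 drops to a single bond, and C8-C4 rises to a double bond. The product `CS[C@@H]1C=CCO[C@H]1CF` is a ring of six atoms, one of them oxygen.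

The step drawn here, read from left to right, is a hetero-Diels-Alder reaction of a diene with a heterodienophile.

The transition state of this step is exo. How high is its barrier? One saddle point can carry several numbers that all go by that name. What becomes of the number when the level of theory changes, and what becomes of it when the medium changes?

Unless something else is named, an energy here is an electronic energy at ωB97M-V/def2-TZVP on geometries from B3LYP-D3(BJ)/def2-SVP in the gas phase and a barrier is counted from the separated molecules. The calculation assigns this step a barrier of 25.0 kcal/mol at ωB97M-V/def2-TZVP//B3LYP-D3(BJ)/def2-SVP in the gas phase, in electronic energy, above the separated molecules.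

The geometries can stay in place while the energy is evaluated anew. Side by side, the barrier in electronic energy above the separated molecules in the gas phase, always with the saddle point and the minima on both sides as optimised at B3LYP-D3(BJ)/def2-SVP, comes to 17.7 kcal/mol at B3LYP-D3(BJ)/def2-SVP, 23.4 kcal/mol at B3LYP-D3(BJ)/def2-TZVP, 19.5 kcal/mol at M06-2X/6-31G(d), 20.9 kcal/mol at PBE0-D3(BJ)/def2-TZVP and 25.0 kcal/mol at ωB97M-V/def2-TZVP. Each of these values can then be set against the one from the level that supplied the geometries. In the first comparison, in electronic energy in the gas phase, the change from B3LYP-D3(BJ)/def2-SVP to B3LYP-D3(BJ)/def2-TZVP//B3LYP-D3(BJ)/def2-SVP raises the barrier, counted from the separated molecules, by 5.7 kcal/mol. In the second, in electronic energy in the gas phase, the change from B3LYP-D3(BJ)/def2-SVP to M06-2X/6-31G(d)//B3LYP-D3(BJ)/def2-SVP raises the barrier, counted from the separated molecules, by 1.8 kcal/mol. In the third, in electronic energy in the gas phase, the change from B3LYP-D3(BJ)/def2-SVP to PBE0-D3(BJ)/def2-TZVP//B3LYP-D3(BJ)/def2-SVP raises the barrier, counted from the separated molecules, by 3.2 kcal/mol.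

The medium comes last, with two continuum descriptions of each of two solvents. For the first solvent, going from the gas phase to a conductor-like polarizable continuum model of acetonitrile at B3LYP-D3(BJ)/def2-SVP, in electronic energy, raises the barrier, counted from the separated molecules, by 1.9 kcal/mol, and going from the gas phase to the SMD (solvation model based on density) continuum model of acetonitrile at B3LYP-D3(BJ)/def2-SVP, in electronic energy, raises the barrier, counted from the separated molecules, by 1.9 kcal/mol. For the second, going from the gas phase to a conductor-like polarizable continuum model of toluene at B3LYP-D3(BJ)/def2-SVP, in electronic energy, raises the barrier, counted from the separated molecules, by 1.1 kcal/mol, and going from the gas phase to the SMD (solvation model based on density) continuum model of toluene at B3LYP-D3(BJ)/def2-SVP, in electronic energy, raises the barrier, counted from the separated molecules, by 1.2 kcal/mol.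

Beyond the saddle point lies the ring of the product. The step has a reaction energy of -22.7 kcal/mol at B3LYP-D3(BJ)/def2-SVP in the gas phase, in electronic energy, between the minima at the two ends of the path. The ring closure shows a reaction energy of -25.0 kcal/mol at ωB97M-V/def2-TZVP//B3LYP-D3(BJ)/def2-SVP in the gas phase, in electronic energy, between the minima at the two ends of the path.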